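Notes to self, the step as drawn: `C[B@H-:5](Cc1ccccc1)[N+:7](C)=[CH2:1]>>C[B:5](Cc1ccccc1)[N:7](C)[CH3:1]`. On the left, B5 carries a methyl group, a benzyl group and the hydrogen H5, and it is also bonded to N7. C1 is a methylene end, double-bonded to N7. N7, the atom next to C1, bears a methyl group of its own. As drawn, from left to right, this step is a hydride shift from boron to carbon in the Lewis adduct of a borane and an imine. The step starts from the Lewis adduct of the borane and the imine, and the B-N bond stays; the saddle point and the path are computed here for that adduct alone, in the gas phase. The molecule on the left is neutral overall, with two formal charges on neighbouring atoms: minus on B5, plus on N7. Its boron has four neighbours; its nitrogen has three, one of them through the double bond. The molecule on the right is a neutral aminoborane with no formal charges at all. One bond is new on the product side: H5-C1. One bond is gone: B5-H5. C1-N7 drops to a single bond. C1 ends up as a methyl group, which makes the two groups on N7 alike as drawn: a dimethylamino nitrogen, bonded to B5. Boron on the right has three neighbours, and the benzyl and methyl groups on it are the ones from the left side. The hydrogen H5 is the one atom that changes partners.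

The class is one in which one molecule becomes another; a single level serves throughout, B3LYP-D3(BJ)/def2-SVP in the gas phase, for geometries and harmonic frequencies too; both reaction energies are differences between the reactant and the product, each at its lowest located minimum, product side less reactant side. This step has an electronic reaction energy of -30.2 kcal/mol; with zero-point energy it stands at -28.9 kcal/mol: a correction of +1.3 kcal/mol. The correction is a change in zero-point energy, the energy that every vibration keeps even at absolute zero: no molecule is gained or lost here, so the correction reflects stiffer or softer vibrations, not more or fewer of them. Leaving the class aside and counting all 14,077 computed steps in which one molecule becomes another, none larger than 26 non-hydrogen atoms, 0.0 kcal/mol is the median correction, and from -0.9 kcal/mol to +1.8 kcal/mol lie four in five; so a step of no known class is estimated by its electronic reaction energy unchanged, with 1.8 kcal/mol as the margin. Counting this class alone, 90 steps give a median correction of +1.8 kcal/mol, four in five between +1.1 kcal/mol and +2.8 kcal/mol; this step's own correction lies inside that range. For a further step of the class: add 1.8 kcal/mol to its electronic reaction energy to obtain the one with zero-point energy; margin 1.0 kcal/mol, as far as that range reaches from the median; it is the correction's spread that the margin measures: how accurate the reaction energy is at this level is another matter. On this step the coarser rule adds nothing: -30.2 kcal/mol against -28.9 kcal/mol computed, 1.3 kcal/mol apart, inside the coarser rule's margin of 1.8 kcal/mol. The class's rule on this step: -30.2 kcal/mol plus 1.8 kcal/mol gives -28.4 kcal/mol, 0.5 kcal/mol from the computed -28.9 kcal/mol, inside the class's margin of 1.0 kcal/mol; of the two the class's rule lands nearer.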